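`C[B:9](C)[O:2][CH:5]=[CH2:3].FC(F)[CH:6]=[O:4]`

Which of C3-C6, B9-O4 and O2-B9 have to be made, and which broken, in `C[B:9](C)[O:2][CH:5]=[CH2:3].FC(F)[CH:6]=[O:4]>>C[B:9](C)[O:4][C@@H:6](C(F)F)[CH2:3][CH:5]=[O:2]`? As drawn, from left to right, this step is an aldol addition of a boron enolate to an aldehyde over a ring of six in which boron passes from the enolate's oxygen to the aldehyde's.

Two bonds form, C3-C6 and B9-O4, and one breaks, O2-B9.

What are the two molecules on the left? In the enolate `[CH2:3]=[CH:5][O:2][B:9](C)C`, O2 is bonded to C5, and C5 carries one hydrogen and a double bond to the methylene end C3. B9 on O2 carries two methyl groups. In the aldehyde `[O:4]=[CH:6]C(F)F`, C6 carries one hydrogen, a double bond to O4 and a difluoromethyl group.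

What becomes of the other bonds among the reacting atoms? C5-O2 rises to a double bond. C3-C5 drops to a single bond, and O4-C6 drops to a single bond.

What stands on the right? The one product `C[B:9](C)[O:4][C@H:6]([CH2:3][CH:5]=[O:2])C(F)F` has C5 as the carbon of an aldehyde group with one hydrogen, joined through the methylene C3 to C6. C6 bears a hydrogen, the difluoromethyl group and O4, and is drawn as a stereocentre of one configuration. O4 is bonded to B9, which bears two methyl groups.

One set of geometries, optimised at B3LYP-D3(BJ)/def2-SVP, serves both levels; the energies are electronic, in the gas phase; reaction energies are differences between the separate, relaxed molecules of the two sides. This step's reaction energy is -34.0 kcal/mol at M06-2X/def2-TZVP and -34.4 kcal/mol at ωB97M-V/def2-TZVP; that is a shift of -0.4 kcal/mol. Among the 70 steps counted for this class, the median shift is -0.8 kcal/mol and eight of ten fall between -1.3 kcal/mol and -0.2 kcal/mol; not among those counted, this step lies inside that span. Given a further step of the class, take 0.8 kcal/mol off the value at M06-2X/def2-TZVP, and the result estimates that step's reaction energy at ωB97M-V/def2-TZVP, usually to within 0.6 kcal/mol, that span's farthest reach from its median; it is the shift's spread that the margin measures: how near either level comes to the true value is another matter; the margin, 0.6 kcal/mol, is more than half of the median's 0.8 kcal/mol: the rule tells which way the reaction energy shifts rather than by how much. This step by the rule: -34.0 kcal/mol less 0.8 kcal/mol comes to -34.8 kcal/mol; the value computed at ωB97M-V/def2-TZVP is -34.4 kcal/mol, 0.4 kcal/mol away, inside the margin; taken over unchanged, the value at M06-2X/def2-TZVP would lie just as far, 0.4 kcal/mol, from the one at ωB97M-V/def2-TZVP.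

How often such an estimate holds was counted on some computed cases of the class; for further cases it may hold less often.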